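Look at this step with me, class: `[c:3]1(c(Cl)cc(/C=C2/c3cc(ccc3NC2=O)-c2ccccn2)cc1Cl)[O-:9].[CH3:4][Br:1]>>C(=C1\c2cc(-c3ccccn3)ccc2NC1=O)/c1cc(Cl)[c:3]([O:9][CH3:4])c(c1)Cl.[Br-:1]`. The forecaster pictured O9 attacking C4 while the bromide left, all in a single displacement at the methyl carbon. What happens here is a substitution of halide by an aryloxide. Read the drawn structures with me: O9-C4 forms and C4-Br1 breaks.

What would set the height of the barrier? The forecaster reasoned that it would depend mainly on how strongly the anion could donate charge. And what did it make of this oxygen? It judged O9 a poor donor for an anion. The forecaster reasoned that the two chlorines beside C3 would withdraw charge inductively. It also expected the negative charge to spread through the ring and the vinyl link into the conjugated carbonyl. That charge would then have to be drawn back during the attack. The forecaster reasoned that a small, localized alkoxide would have its saddle point below the reactants, and it expected this stabilized phenoxide to lose that advantage. Was there anything on the other side of the scale? The forecaster argued that the large polarizable system would stabilize the charged transition state, and it thought bromide a good leaving group. Where should the saddle point lie, then? The forecaster expected it above the reactants.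

And the two changing bonds? The forecaster reasoned that so stabilized an anion would give a fairly central transition state. It expected C4-Br1 to be clearly stretched and O9-C4 to remain long.

Now to the calculation. The origin of both energies and geometries is OrbMol v2, a neural network potential. Note that energies are gas-phase electronic energy, measured from the separated molecules, unless noted. How high is the climb? Here the calculation shows a barrier that comes to 13.1 kcal/mol. The blind forecast of 3.0 kcal/mol for the barrier was 10.1 kcal/mol too low. The barrier comes from one initial conformer.

Next, the geometry around the methyl carbon. The computed structure has O9-C4-Br1 at 177° at the transition state. How far have the bonds changed? Wiberg bond orders and charges stem from GFN2-xTB. The computed structure carries O9-C4 with a bond order of 0.45 at the saddle point, beside C4-Br1 with a bond order of 0.43. For the link between the ring and the oxygen, you find C3-O9 with a bond order of 1.34.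

What about the distances? Take the breaking bond: the bromomethane shows C4-Br1 measuring 1.96 Å in the path's first minimum, and the saddle point shows a C4-Br1 distance of 2.53 Å at the transition state. The guess of 2.33 Å for C4-Br1 proved 0.20 Å too short. Now the forming bond: the computed geometry has O9-C4 of length 1.87 Å at the saddle point, and the methyl ether has O9-C4 at 1.46 Å at the product end of the path. The blind forecast of 2.03 Å for O9-C4 at the saddle proved 0.16 Å too long. The potential stands in for ωB97M-V/def2-TZVPD.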